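`N#CC[C@:7]1(c2ccccc2)[CH2:5][C:3](=O)[O:9]1`

Start with what sits on the atoms that react. The reactant holds a four-membered ring with one oxygen in it. C7 carries a phenyl group and a cyanomethyl group, and inside the ring it is bonded to O9 and to C5, so it has no hydrogen. C5 is a methylene carbon between C7 and C3. C3 carries the carbonyl oxygen and is bonded to O9, the ring oxygen that links it back to C7. The cyano group stands one methylene away from C7, outside the ring.

As drawn, the whole step is `N#CC[C@:7]1(c2ccccc2)[CH2:5][C:3](=O)[O:9]1>>N#CC[C:7](c1ccccc1)=[CH2:5].O=[C:3]=[O:9]`.

As drawn, from left to right, this step is a loss of carbon dioxide from a beta-lactone ([2+2] cycloreversion to an alkene).

What has to change can be read from the two sides. Two bonds of the ring break, C5-C3 and C7-O9. C5-C7 rises to a double bond in the alkene, where C5 is a methylene end and C7 keeps its phenyl and cyanomethyl groups. O9-C3 rises to a double bond in carbon dioxide, which takes C3 with both of its oxygens, the carbonyl oxygen and O9.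

Which of the two ring bonds should go first? From the structures alone one would expect the carbon-oxygen bond to be the weaker of the two. The forecaster reasoned that the phenyl group on C7 would stabilize developing positive character there and help C7-O9 to stretch. It thought that C5-C3 would give way only then, with the carboxylate-like fragment leaving as carbon dioxide. The forecaster expected one transition state and one stage, with no discrete intermediate. The forecaster judged that the transition state would be early, because the second bond should still be largely intact there. The forecaster reasoned that the phenyl group would lower the barrier and that the release of carbon dioxide would help as well.

Now the path itself, walked from the reactant end. The two ring bonds that break are what to watch, C5-C3 and C7-O9. Unless something else is named, an energy here is an electronic energy at B3LYP-D3(BJ)/def2-SVP in the gas phase, and a barrier is counted from the minimum at the reactant end of the path. By bond order is meant the Wiberg bond order in the IAO basis, by charge the IAO charge.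

Where do those two bonds stand near the opening of the stretch in which they change? 1% into the stretch of the path in which the bonds change, the electronic energy at B3LYP-D3(BJ)/def2-SVP in the gas phase stands at 8.8 kcal/mol above the minimum at the reactant end of the path; C5-C3 is 1.51 Å long (bond order 0.95), C7-O9 is 1.62 Å long (0.80).

The next thing to look at is the saddle point, where the energy along the path reaches its top. Where does the transition state lie on that stretch? The transition state lies at 56% of the stretch of the path in which the bonds change. And how do the ring bonds stand at the saddle point? 56% into the stretch of the path in which the bonds change, the electronic energy at B3LYP-D3(BJ)/def2-SVP in the gas phase stands at 33.1 kcal/mol above the minimum at the reactant end of the path; C5-C3 is 1.70 Å long (bond order 0.66), C7-O9 is 2.27 Å long (0.15). As for the position of the saddle point, the blind forecast that the transition state would be early does not hold: judged by how far the bond changes have come, the transition state is central.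

How high is the climb to it? In the calculation the climb comes out as a 33.1 kcal/mol barrier in electronic energy above the minimum at the reactant end of the path at B3LYP-D3(BJ)/def2-SVP in the gas phase. Beside it stands a 40.3 kcal/mol barrier in electronic energy above the minimum at the reactant end of the path at ωB97M-V/def2-TZVP//B3LYP-D3(BJ)/def2-SVP in the gas phase. The blind forecast of 30.0 kcal/mol for the barrier in electronic energy above the minimum at the reactant end of the path at B3LYP-D3(BJ)/def2-SVP in the gas phase came out 3.1 kcal/mol too low.

Do the two ring bonds change as one, or one after the other? C7-O9 is half changed at 37% of the stretch of the path in which the bonds change. For the carbon-carbon bond of the ring, C5-C3 is half changed at 66% of that stretch. At the transition state, C5-C3 is less advanced than C7-O9. Turning to the sequence, the blind forecast that C7-O9 would change before C5-C3 along the path holds: along the path C5-C3 lags behind C7-O9.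

And how many stages does the path have? The forecast that the path would run in one stage holds: the path has a single stage.

What is left of the two ring bonds further along, beyond the saddle point? 96% into the stretch of the path in which the bonds change, the electronic energy at B3LYP-D3(BJ)/def2-SVP in the gas phase stands at 8.1 kcal/mol above the minimum at the reactant end of the path; C5-C3 is 2.21 Å long (bond order 0.11), C7-O9 is 2.49 Å long (0.01). The point at 96% of that stretch is not the path's end: its energy stands 21.9 kcal/mol above the minimum at the product end of the path. The calculation gives a reaction energy in electronic energy between the minima at the two ends of the path at B3LYP-D3(BJ)/def2-SVP in the gas phase that comes to -13.8 kcal/mol.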